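The question is what it takes, in `C[N@@+:3](c1ccccc1Cl)([CH2:7][C:6]#[CH:2])[O-:9]>>C[N:3](c1ccccc1Cl)[O:9][CH:2]=[C:6]=[CH2:7]`, to make C2-O9 and break C7-N3. The step drawn here, read from left to right, is a [2,3] shift of propargylamine N-oxides to O-allenyl hydroxylamines. The reactant is an amine oxide, neutral overall, with a formal positive charge on N3 and a formal negative charge on O9. N3 carries four different groups: a methyl group, an ortho-chlorophenyl group, O9 and the propargylic methylene C7. C7 is bonded to C6, and C6 is joined by a triple bond to C2, the alkyne end, which bears one hydrogen. The product is an uncharged O-allenyl hydroxylamine, and its N3 carries three groups: the methyl group, the ortho-chlorophenyl group and O9. C2-O9 is the new bond, which gives O9 a second partner, and C2 bears O9 and one hydrogen. C7-N3 is gone, and C7 is a methylene end bonded to C6 alone among the heavy atoms. C2-C6 is a triple bond on the reactant side and a double bond on the product side. C6-C7 is a single bond on the reactant side and a double bond on the product side. The carbon that parts from nitrogen and the carbon that takes up oxygen stand at opposite ends of the three-carbon chain, with C6 between them.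

The geometries come from B3LYP-D3(BJ)/def2-SVP and stay the same at both levels; the energies are electronic, in the gas phase; a reaction energy is the difference between the reactant and the product, each at its lowest located minimum. From B3LYP-D3(BJ)/def2-SVP to B3LYP-D3(BJ)/def2-TZVP this step's reaction energy goes from -27.4 kcal/mol to -23.6 kcal/mol: the reaction energy shifts by +3.8 kcal/mol. Within the class, over 36 counted steps, the shift has a median of +4.8 kcal/mol, eight of ten from +4.1 kcal/mol to +6.2 kcal/mol; this step, one of those counted, lies under that span. For a further step of this class, the class's rule gives that step's reaction energy at B3LYP-D3(BJ)/def2-TZVP as the one at B3LYP-D3(BJ)/def2-SVP plus 4.8 kcal/mol, usually to within 1.4 kcal/mol, that span's farthest reach from its median; that margin is on the change of level alone. On this step: -27.4 kcal/mol plus 4.8 kcal/mol gives -22.6 kcal/mol; the calculation at B3LYP-D3(BJ)/def2-TZVP has -23.6 kcal/mol, 1.0 kcal/mol away, inside the margin; the rule aside, 3.8 kcal/mol separates the value at B3LYP-D3(BJ)/def2-SVP from the value at B3LYP-D3(BJ)/def2-TZVP; a step beyond the span's end nearer the median can still lie inside the margin, which is the span's longer side.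

How often such an estimate holds was counted on some computed cases of the class; for further cases it may hold less often.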